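A: In `CC(=O)O[C:7](/[CH:2]=[CH:8]/CCC[CH:4]=[CH2:6])=[CH2:9]>>CC(=O)O[C:7]1=[CH:2][C@H:8]2CCC[C@H:4]2[CH2:6][CH2:9]1` the bonds to be made are C8-C4 and C9-C6, and none has to be broken outright.

B: Where do those four atoms sit in the reactant?

A: C8 and C9 are the two ends of the diene. C9 is a methylene end doubly bonded to C7, C7 is joined by a single bond to C2, and C2 is doubly bonded to C8. C4 and C6 form the terminal alkene at the other end of the chain, with C6 as its methylene end.

B: What links the two halves?

A: Three methylene groups run from C8 to C4, so diene and alkene belong to one molecule. The C8-C2 double bond is drawn trans, with C7 and the chain on opposite sides.

B: And the acetate group?

A: It stands on C7 through its oxygen. In the reactant C7 is an inner carbon of the diene, and in the product it is one end of the new double bond, so the product is an enol acetate.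

B: Which rings does the product have?

A: Two, and they share the C8-C4 bond. The six-membered ring runs C7, C2, C8, C4, C6, C9, and the five-membered ring holds C8, C4 and the three methylene groups. C8, C9, C4 and C6 end with single bonds alone, which leaves C2 and C7 as the two alkene carbons of the product. C8 and C4 each bear one hydrogen there and are stereocentres.

B: What shape does the saddle point take?

A: The calculation locates a cis transition state.

B: How high is the barrier to it?

A: No structure was relaxed in a solvent: each number there rests on single points at the gas-phase geometries and is set against the gas phase; energies are electronic, at B3LYP-D3(BJ)/def2-SVP, the barrier counted from the minimum at the reactant end of the path; 0.5 kcal/mol or less counts as about the same. The calculation gives a barrier of 18.6 kcal/mol in the gas phase.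

B: With the conductor-like model, acetonitrile raises the barrier by 0.7 kcal/mol; toluene raises it by 0.4 kcal/mol: the second counts as about the same as in the gas phase.

A: With SMD, acetonitrile raises the barrier by 0.6 kcal/mol; toluene leaves it unchanged to the tenth of a kcal/mol: the second counts as about the same as in the gas phase.

B: The conductor-like model and SMD lie within 0.5 kcal/mol of each other in the barrier, for each solvent.

A: By charge is meant the IAO charge. The labelled atoms are the six carbons C2, C4, C6, C7, C8 and C9, the four of the diene and the two of the terminal alkene; at them C8-C4 and C9-C6 form, C2-C7 rises to a double bond, and C8-C2, C7-C9 and C4-C6 each drop to a single bond.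

B: The labelled atoms bear about as much charge, whatever its sign, at the transition state as at the reactant end of the path.

A: In every 100 steps computed alike whose labelled atoms bear about as much charge, signs aside, at the transition state, acetonitrile in the conductor-like model lowers the barrier in 47, raises it in 18 and leaves it about the same in 35: this step belongs to the 18 with the higher barrier; in SMD acetonitrile raises this step's barrier.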